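Which bonds have to be made and broken in `O=C(C(F)(F)F)[C:3]1=C[CH:9]=[CH:4][CH2:7][CH2:10]1.O=C1OC(=O)[CH:6]=[CH:12]1>>O=C(C(F)(F)F)[c:3]1c[cH:9][cH:4][cH:7][cH:10]1.O=C1OC(=O)[CH2:6][CH2:12]1`?

The step drawn here, read from left to right, is a transfer of two hydrogens from a dihydroarene to an alkene, drawn as one step.

Take the labels one at a time. H7-C12 forms and H10-C6 forms, while H7-C7 breaks and C10-H10 breaks. H7 passes from C7 to C12, and H10 passes from C10 to C6.

The left-hand molecule that carries H7 and H10 is a six-membered carbon ring with two conjugated double bonds, one between C3 and an unlabelled ring carbon, the other between C9 and C4. C7 and C10 are its two neighbouring methylene carbons, each with two hydrogens as drawn. C10 is bonded to C3, and C3 carries a trifluoroacetyl group, a ketone carbonyl whose carbon also bears a trifluoromethyl group. C7 is bonded to C4, which bears one hydrogen.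

The other molecule on the left is maleic anhydride, a five-membered ring of four carbons and one oxygen, with a carbonyl group on each side of the ring oxygen. C6 and C12 are its two alkene carbons, each with one hydrogen and each bonded to one carbonyl carbon.

On the right stand two new molecules. Trifluoroacetophenone has a benzene ring with the trifluoroacetyl group on C3, and C7 and C10 each bear one hydrogen there. C7-C10, C7-C4 and C10-C3, single bonds in the starting ring, gain double-bond character. Succinic anhydride is the saturated five-membered ring, where C12-C6 drops to a single bond and C6 and C12 each bear two hydrogens.

One set of geometries, optimised at B3LYP-D3(BJ)/def2-SVP, serves both levels; a reaction energy is the difference between the separate, relaxed molecules of the two sides; electronic energies in the gas phase are used throughout.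

For this step the calculation gives a reaction energy of -35.6 kcal/mol at M06-2X/def2-TZVP and of -35.3 kcal/mol at ωB97M-V/def2-TZVP, a shift of +0.3 kcal/mol.

Over 42 counted steps of this class, shifts run from +0.4 kcal/mol to +0.8 kcal/mol in eight cases of ten, with a median of +0.6 kcal/mol; among those counted, this step lies under that span.

For a further step in this class, the reaction energy at ωB97M-V/def2-TZVP is estimated as the one at M06-2X/def2-TZVP plus 0.6 kcal/mol, usually to within 0.2 kcal/mol, as far as that span reaches from the median; such a margin covers the move from one level to the other and says nothing of the error left at the second.

This step by the rule: -35.6 kcal/mol plus 0.6 kcal/mol comes to -35.0 kcal/mol, against -35.3 kcal/mol at ωB97M-V/def2-TZVP, 0.3 kcal/mol away, outside the margin.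

How often such an estimate holds was counted on some computed cases of the class; for further cases it may hold less often.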